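Start with what the forecaster could see: the structures, the bonds that change, the level and the medium. What could it not see? Any number from the calculation. So let's read the drawing as it did. Here is the reaction, left to right: `O=[C:2]1[C@H:8]2C[C@H](c3ccccn3)[C@H:4]([CH:1]=[CH:3]2)[O:6]1>>O=[C:2]=[O:6].c1ccc([C@H]2C[CH:8]=[CH:3][CH:1]=[CH:4]2)nc1`.

As drawn, from left to right, this step is a retro-Diels-Alder loss of carbon dioxide from the bicyclic adduct of a 2-pyrone and an alkene.

What do you find in the starting material? C2 is the carbonyl carbon of the lactone bridge, bonded to C8 and to O6, and O6 is bonded to C4. C1 and C3 share the double bond of the six-membered ring, and a pyridyl group stands on a saturated carbon of that ring. Which bonds have to go? C8-C2 and C4-O6 break, and the bridge leaves as carbon dioxide, `O=[C:2]=[O:6]`. The ring stays behind as the diene `[CH:3]1=[CH:8]C[C@H](c2ccccn2)[CH:4]=[CH:1]1`. In that ring C8-C3 and C1-C4 rise to double bonds and C3-C1 drops to a single bond, while O6-C2 rises to a double bond in the carbon dioxide.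

Now follow the forecaster's reasoning. The forecaster pictured C4-O6 as a polar bond at an allylic carbon. Stretching it should build cation character on the ring and carboxylate character on the leaving group. The lone pairs on oxygen should ease that. C8-C2 was thought to be a plain bond to an acyl carbon, with less help in breaking. The forecaster reasoned that this bond would have to be largely gone before the carbon dioxide could straighten out. It expected C8-C2 to be the more stretched of the two at the transition state. It expected C4-O6 to stay somewhat shorter through a lingering polar attraction. The forecaster expected this step to need heating at moderate temperature, and it judged the barrier from that. The forecaster concluded that the transition state would be central, with both bonds stretched and the diene partly formed.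

So how high is the climb? What follows is free energy (low modes after Grimme, 1 M) at ωB97M-V/def2-TZVP on geometries from B3LYP-D3(BJ)/def2-SVP in the gas phase, with each barrier counted from the minimum at the reactant end of the path, wherever nothing else is named. The calculation arrives at a barrier of 35.7 kcal/mol in free energy (low modes after Grimme, 1 M) above the minimum at the reactant end of the path at ωB97M-V/def2-TZVP//B3LYP-D3(BJ)/def2-SVP in the gas phase. The blind forecast of 31.0 kcal/mol for the barrier in free energy (low modes after Grimme, 1 M) above the minimum at the reactant end of the path at ωB97M-V/def2-TZVP//B3LYP-D3(BJ)/def2-SVP in the gas phase lies 4.7 kcal/mol under the calculated value. Across the whole step there is a reaction energy of -10.4 kcal/mol in free energy (low modes after Grimme, 1 M) between the minima at the two ends of the path at ωB97M-V/def2-TZVP//B3LYP-D3(BJ)/def2-SVP in the gas phase.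

Now the geometry. Take the carbon-carbon bond: the path starts from a C8-C2 distance of 1.53 Å at the reactant end of the path, and the saddle point has a C8-C2 distance of 1.77 Å at the transition state. The forecast of 2.25 Å for C8-C2 is 0.48 Å longer than the calculated value. For the carbon-oxygen bond, the path starts from a C4-O6 distance of 1.45 Å at the reactant end of the path, and the optimised saddle point has a C4-O6 distance of 2.21 Å at the transition state. The forecast of 2.05 Å for C4-O6 is 0.16 Å shorter than the calculated value. The guess that C8-C2 would be the more stretched bond does not hold: at the transition state C4-O6 is the longer and more stretched of the two.

What about the bonding? By bond order is meant the Wiberg bond order in the IAO basis, by charge the IAO charge, at B3LYP-D3(BJ)/def2-SVP. The saddle point carries a single imaginary frequency of 489i cm-1, and of the stretching of the two breaking bonds in the imaginary mode, C8-C2 makes up 62%. How far have the two breaking bonds come? You find a bond order of 0.61 for C8-C2 at the transition state and a bond order of 0.26 for C4-O6. Around the ring the same structure has a bond order of 1.26 for C8-C3 and a bond order of 1.44 for C1-C4, next to a bond order of 1.44 for C3-C1. In the departing fragment, O6-C2 stands at a bond order of 1.51 for O6-C2. C8-C2 stands at 36% of its change in bond order, and C4-O6 stands at 72% of its change in bond order. On average the two breaking bonds stand at 54% of their change in bond order. As for the look of the saddle point, the blind forecast that the transition state would be central holds: this is a central transition state.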